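Student: Everyone talks about the barrier of `C[N@+:1](c1ccccc1F)([CH2:9][C:5]#[CH:6])[O-:3]>>C[N:1](c1ccccc1F)[O:3][CH:6]=[C:5]=[CH2:9]`, yet I keep meeting different numbers for it, so which one is the barrier?

Tutor: Begin with the bonds. C6-O3 forms and C9-N1 breaks. N1 keeps O3, its methyl group and its fluorophenyl ring, and it gives up the three-carbon chain, which joins O3 through its other end, C6. C5-C9, drawn single in the reactant, rises to a double bond, C5-C6 drops from a triple to a double bond, and the chain ends up as an allene. In the reactant N1 carries a formal positive charge and O3 a formal negative one; the product carries neither.

As drawn, from left to right, this step is a [2,3] shift of propargylamine N-oxides to O-allenyl hydroxylamines.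

Your question now splits into several smaller ones. How high does the saddle point between these two minima stand above the reactant? Does that height stay put when the same geometries are taken to other levels of theory? What happens to it in a continuum solvent? And where does the step end?

A number means something only with its convention. Throughout, unless something else is named, barriers are counted from the reactant at its lowest located minimum and given in electronic energy, in the gas phase, at ωB97M-V/def2-TZVP//B3LYP-D3(BJ)/def2-SVP. This step has a barrier that comes to 21.8 kcal/mol above the reactant at its lowest located minimum, in electronic energy at ωB97M-V/def2-TZVP//B3LYP-D3(BJ)/def2-SVP in the gas phase.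

Now keep the geometries fixed and change the level alone. Side by side, on the geometries optimised at B3LYP-D3(BJ)/def2-SVP, the saddle point's and those of the minima on both sides, the barrier in electronic energy above the reactant at its lowest located minimum in the gas phase comes to 11.7 kcal/mol at B3LYP-D3(BJ)/def2-SVP, 12.3 kcal/mol at B3LYP-D3(BJ)/6-31G(d), 20.2 kcal/mol at ωB97X-D/6-311+G(d,p) and 21.8 kcal/mol at ωB97M-V/def2-TZVP. Each of these numbers belongs to the one saddle point, and each has to be quoted with its level attached.

Take the level of the geometries as the reference point. Against it, in electronic energy in the gas phase, the change from B3LYP-D3(BJ)/def2-SVP to B3LYP-D3(BJ)/6-31G(d)//B3LYP-D3(BJ)/def2-SVP moves the barrier, counted from the reactant at its lowest located minimum, by 0.6 kcal/mol: the two values count as about the same. The second comparison runs the same way: in electronic energy in the gas phase, the change from B3LYP-D3(BJ)/def2-SVP to ωB97X-D/6-311+G(d,p)//B3LYP-D3(BJ)/def2-SVP raises the barrier, counted from the reactant at its lowest located minimum, by 8.5 kcal/mol.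

The medium comes last, in four cases, each set against the gas-phase value at the level of the geometries. In the first, going from the gas phase to a conductor-like polarizable continuum model of acetonitrile at B3LYP-D3(BJ)/def2-SVP, in electronic energy, raises the barrier, counted from the reactant at its lowest located minimum, by 4.0 kcal/mol. In the second, going from the gas phase to the SMD (solvation model based on density) continuum model of acetonitrile at B3LYP-D3(BJ)/def2-SVP, in electronic energy, raises the barrier, counted from the reactant at its lowest located minimum, by 3.0 kcal/mol. In the third, going from the gas phase to a conductor-like polarizable continuum model of toluene at B3LYP-D3(BJ)/def2-SVP, in electronic energy, raises the barrier, counted from the reactant at its lowest located minimum, by 2.2 kcal/mol. In the fourth, going from the gas phase to the SMD (solvation model based on density) continuum model of toluene at B3LYP-D3(BJ)/def2-SVP, in electronic energy, raises the barrier, counted from the reactant at its lowest located minimum, by 1.1 kcal/mol.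

That leaves the end of the path, where the allene stands on O3. The step closes with a -25.5 kcal/mol reaction energy between the minima at the two ends of the path, in electronic energy at B3LYP-D3(BJ)/def2-SVP in the gas phase. The calculation also finds a -19.5 kcal/mol reaction energy between the minima at the two ends of the path, in electronic energy at ωB97M-V/def2-TZVP//B3LYP-D3(BJ)/def2-SVP in the gas phase.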